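`C=[C:2]1[N:6](C)[C:4](=O)[CH:3]1N`

The bonds that have to change are C3-C2, N6-C4, C3-C4 and N6-C2, as labelled in `C=[C:2]1[N:6](C)[C:4](=O)[CH:3]1N>>N[CH:3]=[C:4]=O.C=[C:2]=[N:6]C`. The steps classed with this one are steps that start from one molecule, taken from two public data sets and computed anew; they share one pattern of bonds with it: a carbon-carbon bond breaks, a carbon-nitrogen bond breaks, a carbon-carbon single bond becomes a double bond and a carbon-nitrogen single bond becomes a double bond. The sorting looks at the changing bonds and at which of them share an atom, at nothing beyond in the molecule; the members hold up to 9 non-hydrogen atoms. The reactant `C=[C:2]1[CH:3](N)[C:4](=O)[N:6]1C` is a four-membered lactam whose ring runs from C2 through C3, C4 and N6 back to C2. C2 carries an exocyclic methylene group through a double bond. C3 bears an amino group and one hydrogen. C4 is the carbonyl carbon, with its oxygen outside the ring. N6, the lactam nitrogen, is joined to both C2 and C4 and carries a methyl group. All four bonds of the ring change in this step. C3-C2 breaks and N6-C4 breaks; these two bonds share no atom, and the ring opens into two separate molecules. C3-C4 rises to a double bond, and N6-C2 rises to a double bond. In the ketene `N[CH:3]=[C:4]=O`, C4 now bears two double bonds, one to C3 and one to its oxygen, while C3 bears the amino group and its hydrogen. In the ketenimine `C=[C:2]=[N:6]C`, C2 now bears two double bonds, one to its methylene carbon and one to N6, while N6 bears the methyl group as its only other substituent. One level throughout, B3LYP-D3(BJ)/def2-SVP, gas phase, geometries and harmonic frequencies included; in this class one molecule passes through the saddle point; each barrier is taken from the minimum at the reactant end of the path. No vibration is ever at rest; what all of them keep at absolute zero is the zero-point energy, and its change enters the barrier. This step's barrier: 68.9 kcal/mol in electronic energy, 65.0 kcal/mol with zero-point energy; the correction is -3.9 kcal/mol. 77 of this class's steps give a median correction of -3.1 kcal/mol; their middle four fifths span -3.9 kcal/mol to -1.9 kcal/mol; the step told here lies at the lower end of that range. With only the electronic barrier of a further step in hand: take off 3.1 kcal/mol, keep 1.2 kcal/mol as margin; at least four of five counted steps lay inside. Tried on this step: 68.9 kcal/mol with 3.1 kcal/mol taken off comes to 65.8 kcal/mol; the calculation gives 65.0 kcal/mol: 0.8 kcal/mol off, inside the margin. With the geometries unchanged, a better level, ωB97M-V/def2-TZVP, gives this step an electronic barrier of 76.0 kcal/mol.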